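Let me start from the drawing. The diene is `C[C:2]1=[CH:7][CH:6]=[CH:4]C1`. It is a ring of five atoms. C2 bears a methyl group. C4 at the other end of the diene bears one hydrogen. A methylene carbon links C2 and C4. C6 and C7 stand between them on the other side of the ring, each with one hydrogen.

The partner is `FC(F)[CH:5]=[O:3]`. C5 bears a hydrogen and a difluoromethyl group. O3 bears nothing else.

Two diene ends, two partner atoms, two ways to join them. One pairing joins C4 to C5 and C2 to O3. That is the meta pairing. The other joins C2 to C5 and C4 to O3. That is the ortho pairing. Here is the exo meta path as drawn: `C[C:2]1=[CH:7][CH:6]=[CH:4]C1.FC(F)[CH:5]=[O:3]>>C[C@@:2]12C[C@@H:4]([CH:6]=[CH:7]1)[C@H:5](C(F)F)[O:3]2`. Two bonds form in every path. C5-O3 drops to a single bond. C6-C7 rises to a double bond. C4-C6 and C2-C7 each drop to a single bond. Each pairing has an exo and an endo form, named by the difluoromethyl group. That makes four paths and four products: exo meta gives `C[C@]12C=C[C@H](C1)[C@H](C(F)F)O2`, exo ortho gives `C[C@@]12C=C[C@@H](C1)O[C@H]2C(F)F`, endo ortho gives `C[C@@]12C=C[C@@H](C1)O[C@@H]2C(F)F` and endo meta gives `C[C@@]12C=C[C@@H](C1)[C@H](C(F)F)O2`.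

What would one expect from these structures alone? The forecaster reasoned that the methyl group on C2 would act as a donor and enrich C4. It reasoned that C4 would seek C5 as the most electrophilic atom of the partner. The forecaster thought that O3 would then pair with C2. The forecaster argued that the small oxygen should approach the methyl-bearing carbon with more ease than C5 with its difluoromethyl group. The forecaster judged that both meta paths should lie below both ortho paths. The forecaster reasoned that the difluoromethyl group in the endo form could find a weak attractive contact with the diene pi system. The forecaster expected that endo meta would be the lowest of the four and that exo meta would stay close behind. In the ortho pair the forecaster thought that the endo form would press that group against the ring and the methyl group. The forecaster judged that exo ortho should lie below endo ortho and that endo ortho would be the highest of all.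

Unless something else is named, an energy here is an electronic energy at ωB97M-V/def2-TZVP on geometries from B3LYP-D3(BJ)/def2-SVP in the gas phase and a barrier is counted from the separated molecules.

The blind forecast that the barriers would rise in the order the endo meta path, the exo meta path, the exo ortho path and the endo ortho path does not hold: in rising order of the barrier in electronic energy above the separated molecules at ωB97M-V/def2-TZVP//B3LYP-D3(BJ)/def2-SVP in the gas phase: the endo meta path, 9.4 kcal/mol; the exo meta path, 11.3 kcal/mol; the endo ortho path, 12.8 kcal/mol; the exo ortho path, 16.2 kcal/mol.

Now I take the two paths that share the meta bonds. The endo meta path is favoured over the exo meta path, of the paths computed. In the calculation, the barrier in electronic energy above the separated molecules at ωB97M-V/def2-TZVP//B3LYP-D3(BJ)/def2-SVP in the gas phase of the endo meta path lies 1.9 kcal/mol below that of the exo meta path. Next I keep the endo form and swap the pairing. Here, the barrier in electronic energy above the separated molecules at ωB97M-V/def2-TZVP//B3LYP-D3(BJ)/def2-SVP in the gas phase of the endo ortho path lies 3.4 kcal/mol above that of the endo meta path. Across all four, the computed barriers span a range of 6.8 kcal/mol between the lowest and the highest value of the barrier in electronic energy above the separated molecules at ωB97M-V/def2-TZVP//B3LYP-D3(BJ)/def2-SVP in the gas phase in the series.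

Now I walk each path to its transition state. There the reacting atoms form a ring of six atoms in all four paths. One convention for how far a bond has come: bond orders are Wiberg bond orders in the IAO basis, at B3LYP-D3(BJ)/def2-SVP.

I begin with the exo meta path, which shows 1.95 Å for C4-C5 and 2.19 Å for C2-O3 at the transition state of the exo meta path. On average the two forming bonds stand at 41% of their change in bond order. At the transition state of the exo meta path, C4-C5 is further along than C2-O3.

The endo meta path has 1.94 Å for C4-C5 and 2.18 Å for C2-O3 at the transition state of the endo meta path. On average the two forming bonds stand at 41% of their change in bond order. C4-C5 is further along than C2-O3 at the transition state of the endo meta path.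

Now the ortho pairing. The endo ortho path shows 1.99 Å for C2-C5 and 2.08 Å for C4-O3 at the transition state of the endo ortho path. On average the two forming bonds stand at 43% of their change in bond order.

The exo ortho path has 2.03 Å for C2-C5 and 2.08 Å for C4-O3 at the transition state of the exo ortho path. On average the two forming bonds stand at 44% of their change in bond order.

Where do these saddle points sit along the path? The transition state is central in all four paths. How evenly do the two forming bonds share the work at that point? In rising order of the synchronicity at the transition state: the endo meta path, 0.71, and the exo meta path, 0.71, about the same; the endo ortho path, 0.83, and the exo ortho path, 0.83, about the same.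

That leaves the products, and in rising order of the reaction energy in electronic energy between the separate, relaxed molecules of the two sides at ωB97M-V/def2-TZVP//B3LYP-D3(BJ)/def2-SVP in the gas phase: the endo meta path, -21.2 kcal/mol, and the exo meta path, -20.8 kcal/mol, about the same; the endo ortho path, -18.6 kcal/mol, and the exo ortho path, -18.1 kcal/mol, about the same.

Does the reaction energy go along with the barrier here?

Among the four paths, in every pair that differs in both, the lower barrier in electronic energy above the separated molecules at ωB97M-V/def2-TZVP//B3LYP-D3(BJ)/def2-SVP in the gas phase goes with the lower reaction energy between the separate, relaxed molecules of the two sides; in two further pairs the barrier differs though the reaction energy does not.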